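Question: how high is the barrier of the step below, and what does its transition state look like?

The forecaster could see the structures, the bonds that change, the level and the medium; it could see no number of the calculation. The step as drawn is `Fc1ccc2[c:4]([C:3](=[O:1])[O-:7])[n:6][o:9][c:2]2c1>>[O:1]=[C:3]=[O:7].Fc1ccc([C:4]#[N:6])[c:2]([O-:9])c1`. As drawn, from left to right, this step is a Kemp decarboxylation, in which a 1,2-benzisoxazole-3-carboxylate loses carbon dioxide in one step as the N-O bond breaks.

The reactant has a five-membered ring fused to a benzene ring that bears a fluorine. The carboxylate carbon C3 is bonded to C4, N6 lies between C4 and O9, and O9 is bonded to C2. Two bonds break, C3-C4 and N6-O9. C3 leaves with O1 and O7 as carbon dioxide, C4 and N6 end up in a cyano group, and O9 ends up as a phenolate oxygen on C2.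

The forecaster pictured the loss of carbon dioxide and the breaking of the nitrogen-oxygen bond as one motion. It reasoned that no high-energy intermediate would have to form. It argued that strong driving forces would be at work: a stable neutral product, a delocalised phenolate and the end of a weak nitrogen-oxygen bond. The forecaster thought that the polar aprotic continuum would stabilise the starting anion only weakly. It expected that to ease the barrier. The electron-poor fluorinated ring and the delocalisation in the product should ease the step as well. The forecaster expected C3-C4 at the transition state to be stretched well past its normal length but not broken. It expected N6-O9 to be clearly elongated but short of rupture. It judged that this balance between the two bonds would make the transition state central.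

Next the saddle point, which has a single imaginary frequency of 403i cm-1. Along the optimised path one finds C3-C4 measuring 1.53 Å at the reactant end of the path and C3-C4 measuring 1.80 Å at the transition state. The forecast of 2.00 Å for C3-C4 was 0.20 Å too long. Next comes N6-O9 measuring 1.41 Å at the reactant end of the path, with N6-O9 measuring 2.11 Å at the transition state. The forecast of 1.70 Å for N6-O9 was 0.41 Å too short.

Bond orders come next, and the bond orders are of Wiberg's kind, in the IAO basis and the charges are IAO charges, at B3LYP-D3(BJ)/ma-def2-SVP (with p functions on hydrogen). The saddle point carries a C3-C4 bond order of 0.51 at the transition state and an N6-O9 bond order of 0.36. Elsewhere in the structure stand a C4-N6 bond order of 2.13 and an O9-C2 bond order of 1.36. On the oxygen of the breaking ring bond, the calculation sets a charge of -0.20 e on O9 at the reactant end of the path beside a charge of -0.51 e on O9 at the transition state. C3-C4 stands at 44% of its change in bond order, and N6-O9 stands at 66% of its change in bond order. On average the two breaking bonds stand at 55% of their change in bond order. The blind forecast that the transition state would be central holds: this is a central transition state. At the transition state, N6-O9 is further along than C3-C4, and of the stretching of the two breaking bonds in the imaginary mode, N6-O9 makes up 55%. The path runs in one stage.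

The energies remain. Barriers are counted from the minimum at the reactant end of the path; unless something else is named they are given in electronic energy, in a conductor-like polarizable continuum model of acetonitrile, at ωB97M-V/def2-TZVP//B3LYP-D3(BJ)/ma-def2-SVP (with p functions on hydrogen); the geometries were optimised in that medium too. The calculation puts the step at a -26.9 kcal/mol reaction energy in electronic energy between the minima at the two ends of the path at ωB97M-V/def2-TZVP//B3LYP-D3(BJ)/ma-def2-SVP (with p functions on hydrogen) in a conductor-like polarizable continuum model of acetonitrile. Going from the gas phase to a conductor-like polarizable continuum model of acetonitrile at B3LYP-D3(BJ)/ma-def2-SVP (with p functions on hydrogen), both on the geometries optimised in a conductor-like polarizable continuum model of acetonitrile, in electronic energy, raises the barrier, counted from the reactant at its lowest located minimum, by 12.2 kcal/mol. For the barrier itself, with the saddle point and the minima on both sides kept as optimised at B3LYP-D3(BJ)/ma-def2-SVP (with p functions on hydrogen), the barrier in electronic energy above the minimum at the reactant end of the path in a conductor-like polarizable continuum model of acetonitrile comes to 19.3 kcal/mol at B3LYP-D3(BJ)/ma-def2-SVP (with p functions on hydrogen), 28.1 kcal/mol at M06-2X/def2-TZVP, 23.4 kcal/mol at PBE0-D3(BJ)/def2-TZVP, 25.5 kcal/mol at ωB97X-D/def2-TZVP and 26.8 kcal/mol at ωB97M-V/def2-TZVP. The blind forecast of 20.0 kcal/mol for the barrier in electronic energy above the minimum at the reactant end of the path at ωB97M-V/def2-TZVP//B3LYP-D3(BJ)/ma-def2-SVP (with p functions on hydrogen) in a conductor-like polarizable continuum model of acetonitrile was 6.8 kcal/mol too low.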